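In `O=[N+]([O-])[c:9]1nc[cH:5][n:8][n:7]1` a nitro group sits on C9, a ring carbon bonded to N7 and to the second, unlabelled ring nitrogen. C5 carries one hydrogen and is bonded to N8, and N8 is bonded to N7. Two ring atoms separate C9 from C5 on either side. In `[CH:2]#[C:6]CC(C)(C)C` the triple bond joins C6 and C2: C2 is the terminal carbon with one hydrogen, and C6 carries a methylene group that bears a tert-butyl group. The reaction as drawn is `O=[N+]([O-])[c:9]1nc[cH:5][n:8][n:7]1.CC(C)(C)C[C:6]#[CH:2]>>CC(C)(C)C[c:6]1[c:9]([N+](=O)[O-])nc[cH:5][cH:2]1.[N:8]#[N:7]`. Two bonds form, C9-C6 and C5-C2, and two break, C9-N7 and N8-C5. N7 and N8 leave as dinitrogen. In the pyridine ring of the product, the nitro group on C9 and the side chain on C6 are neighbours. The step drawn here, read from left to right, is a Diels-Alder reaction of a triazine or pyridazine with an alkyne in which dinitrogen leaves in the same kinetic step. From the saddle point the path followed at this level leads down to the aromatic ring and dinitrogen and passes the bicyclic adduct's geometry without stopping at a minimum.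

The saddle point and the minima on both sides were optimised at B3LYP-D3(BJ)/def2-SVP in the gas phase, and every other level below is a single point on those geometries. How high is the barrier at the level of the geometry? How far does the number differ at each other level, and in which direction? Energies are given in electronic energy at B3LYP-D3(BJ)/def2-SVP in the gas phase and a barrier is counted from the separated molecules, unless something else is named.

The shifts come one level at a time, one functional after another. Going from B3LYP-D3(BJ)/def2-SVP to B3LYP/6-31G(d)//B3LYP-D3(BJ)/def2-SVP, in electronic energy in the gas phase, raises the barrier, counted from the separated molecules, by 8.3 kcal/mol. Next, going from B3LYP-D3(BJ)/def2-SVP to M06-2X/def2-TZVP//B3LYP-D3(BJ)/def2-SVP, in electronic energy in the gas phase, raises the barrier, counted from the separated molecules, by 5.4 kcal/mol. Then, going from B3LYP-D3(BJ)/def2-SVP to PBE0-D3(BJ)/def2-TZVP//B3LYP-D3(BJ)/def2-SVP, in electronic energy in the gas phase, moves the barrier, counted from the separated molecules, by 0.6 kcal/mol: the two values count as about the same. Two single points remain, at ωB97X-D/6-311+G(d,p) and at ωB97X-D/def2-TZVP. For the former, going from B3LYP-D3(BJ)/def2-SVP to ωB97X-D/6-311+G(d,p)//B3LYP-D3(BJ)/def2-SVP, in electronic energy in the gas phase, raises the barrier, counted from the separated molecules, by 5.7 kcal/mol. For the latter, going from B3LYP-D3(BJ)/def2-SVP to ωB97X-D/def2-TZVP//B3LYP-D3(BJ)/def2-SVP, in electronic energy in the gas phase, raises the barrier, counted from the separated molecules, by 8.1 kcal/mol.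

Now the barriers themselves. The barrier in electronic energy above the separated molecules in the gas phase, always with the saddle point and the minima on both sides as optimised at B3LYP-D3(BJ)/def2-SVP, comes to 14.2 kcal/mol at B3LYP-D3(BJ)/def2-SVP, 22.5 kcal/mol at B3LYP/6-31G(d), 19.6 kcal/mol at M06-2X/def2-TZVP, 14.8 kcal/mol at PBE0-D3(BJ)/def2-TZVP, 19.9 kcal/mol at ωB97X-D/6-311+G(d,p) and 22.3 kcal/mol at ωB97X-D/def2-TZVP.

What reaction energy does each level give for the two sides of the drawn equation? The level of the geometry gives a reaction energy that comes to -105.2 kcal/mol between the separate, relaxed molecules of the two sides, in electronic energy at B3LYP-D3(BJ)/def2-SVP in the gas phase. The single points begin with a reaction energy that comes to -99.3 kcal/mol between the separate, relaxed molecules of the two sides, in electronic energy at B3LYP/6-31G(d)//B3LYP-D3(BJ)/def2-SVP in the gas phase. Next comes a reaction energy that comes to -105.0 kcal/mol between the separate, relaxed molecules of the two sides, in electronic energy at M06-2X/def2-TZVP//B3LYP-D3(BJ)/def2-SVP in the gas phase. The calculation then has a reaction energy that comes to -103.5 kcal/mol between the separate, relaxed molecules of the two sides, in electronic energy at PBE0-D3(BJ)/def2-TZVP//B3LYP-D3(BJ)/def2-SVP in the gas phase. After it stands a reaction energy that comes to -106.4 kcal/mol between the separate, relaxed molecules of the two sides, in electronic energy at ωB97X-D/6-311+G(d,p)//B3LYP-D3(BJ)/def2-SVP in the gas phase. The series closes with a reaction energy that comes to -105.3 kcal/mol between the separate, relaxed molecules of the two sides, in electronic energy at ωB97X-D/def2-TZVP//B3LYP-D3(BJ)/def2-SVP in the gas phase.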